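`[H]/N=[C:5](/C)[CH:3](N)[CH2:7][OH:2]`

Start with the ring in which the bonds change: at the saddle point the reacting atoms C3, C5, O2 and C7 form a ring of four atoms, and you can find each of them in the reaction as drawn: `[H]/N=[C:5](/C)[CH:3](N)[CH2:7][OH:2]>>N[CH:3]=[CH2:7].[H]/N=[C:5](/C)[OH:2]`. The steps classed with this one are steps that start from one molecule, taken from two public data sets and computed anew; they share one pattern of bonds with it: a carbon-oxygen bond forms, a carbon-carbon bond breaks, a carbon-oxygen bond breaks and a carbon-carbon single bond becomes a double bond. Of a structure only the changing bonds, and which of them have an atom in common, decide on membership; 10 non-hydrogen atoms is the largest member's size. What do you have on the left? You have one molecule, an unbranched chain of four carbons. C5 is an imine carbon: it carries a methyl group and a double bond to a nitrogen that bears one hydrogen. Its neighbour C3 carries an amino group and one hydrogen. C7, the methylene carbon at the end of the chain, carries O2, the oxygen of a hydroxyl group. Now, which bonds change? C5-O2 forms, and that joins the hydroxyl oxygen to the imine carbon. C3-C5 breaks. C7-O2 breaks. C3-C7 rises to a double bond. And what do you get on the right? You get two molecules. One is vinylamine, whose new double bond joins C3, with its amino group and one hydrogen, to C7, now a methylene end. The other is an imidic acid, in which C5 bears the hydroxyl group through the new bond to O2, beside its methyl group and imine nitrogen. Measured from the minimum at the reactant end of the path, the two barriers share one level, B3LYP-D3(BJ)/def2-SVP in the gas phase, which also gave geometries and harmonic frequencies; in this class one molecule passes through the saddle point. At absolute zero the vibrations still hold energy, the zero-point energy; its change up to the saddle point corrects the electronic barrier. A correction of -3.6 kcal/mol leads from this step's barrier of 75.5 kcal/mol in electronic energy to 71.9 kcal/mol with zero-point energy. The class is counted over 325 steps: their median correction is -3.1 kcal/mol, and four in five of them fall between -4.3 kcal/mol and -2.0 kcal/mol; the step told here lies inside that range. For a further step of the class: its electronic barrier less 3.1 kcal/mol, margin 1.2 kcal/mol: enough in at least four of five counted steps. Applied here the rule yields 72.4 kcal/mol, the calculation 71.9 kcal/mol; that leaves 0.5 kcal/mol, which is inside the margin.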